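`C[BH-:4](C)[N+:1](c1ccco1)=[C:3](C)C`

Two methyl groups sit on B4, two more sit on C3, and N1 carries a five-membered furan ring, attached through the ring carbon next to its oxygen: `C[BH-:4](C)[N+:1](c1ccco1)=[C:3](C)C>>C[B:4](C)[N:1](c1ccco1)[CH:3](C)C`. As drawn, from left to right, this step is a hydride shift from boron to carbon in the Lewis adduct of a borane and an imine. The step starts from the Lewis adduct of the borane and the imine, and the B-N bond stays; the saddle point and the path are computed here for that adduct alone, in the gas phase. In the reactant, N1 carries the formal positive charge and a double bond to C3, while B4 carries the formal negative charge and H4, the one hydrogen on any of the reacting atoms. B4 and C3 are both bonded to N1, so a single atom lies between the place H4 leaves and the place it reaches. In this step the B4-H4 bond breaks, the H4-C3 bond forms, and C3-N1 drops to a single bond. In the product, C3 bears the former H4 beside its two methyl groups, which gives an isopropyl group on N1, and B4 is three-coordinate, with the formal charges cleared from both B4 and N1. Barriers from the reactant at its lowest located minimum, in electronic energy, in the gas phase, on geometries optimised at B3LYP-D3(BJ)/def2-SVP. +0.9 kcal/mol: by so much this step's barrier moves from B3LYP-D3(BJ)/def2-SVP, 20.0 kcal/mol, to B3LYP-D3(BJ)/def2-TZVP, 20.9 kcal/mol. That move has a median of +0.3 kcal/mol in its class (108 steps computed alike) and runs from -0.4 kcal/mol to +0.7 kcal/mol in eight of ten: this step lies over the upper end of that span. At +0.3 kcal/mol the class's median move adds little, so the allowance matters most; take what B3LYP-D3(BJ)/def2-SVP gives for the barrier of a next step computed alike, add the class's median, and the result estimates the B3LYP-D3(BJ)/def2-TZVP barrier within an allowance of 0.7 kcal/mol: in eight of ten cases or more a counted step stayed within the allowance. With nothing added this step's barriers at B3LYP-D3(BJ)/def2-SVP and at B3LYP-D3(BJ)/def2-TZVP lie 0.9 kcal/mol apart; after the median is added the sum, 20.3 kcal/mol, stands 0.6 kcal/mol away, within the allowance; the allowance is the greater distance from the median to an end of the span, so a step past the end nearer the median may still lie within it. This step is itself among the 108 steps counted.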